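Let me look at the drawing. `c1csc([C:3]#[N+:9][O-:4])c1.C[C:8]#[C:1]Br>>C[c:8]1[o:4][n:9][c:3](-c2cccs2)[c:1]1Br`

In the thiophene partner, C3 carries the ring, and it is triple-bonded to N9. N9 bears a positive formal charge and is joined to O4, which bears a negative one. In the other partner, C8 carries the methyl group and C1 carries the bromine, with a triple bond between them. Two bonds form: C3-C1 and O4-C8. With them a ring of five atoms closes, made of C3, N9, O4, C8 and C1.

The step drawn here, read from left to right, is a 1,3-dipolar cycloaddition of a nitrile oxide to an alkyne.

How high is the barrier of this step? What becomes of that number when I change the kind of energy? What happens when I change the level, and then the medium? I take these in turn.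

Now I need an energy. The level is ωB97M-V/def2-TZVP//B3LYP-D3(BJ)/def2-SVP in the gas phase, the energies are given in electronic energy and a barrier is counted from the separated molecules, unless something else is named. The calculation gives a barrier that comes to 14.6 kcal/mol above the separated molecules, in electronic energy at ωB97M-V/def2-TZVP//B3LYP-D3(BJ)/def2-SVP in the gas phase.

I go through the kinds of energy in order. With the zero-point energy included, the same saddle point stands at a barrier that comes to 15.0 kcal/mol above the separated molecules, in electronic energy with zero-point energy at ωB97M-V/def2-TZVP//B3LYP-D3(BJ)/def2-SVP in the gas phase. Enthalpy is next, and I get a barrier that comes to 14.8 kcal/mol above the separated molecules, in enthalpy at ωB97M-V/def2-TZVP//B3LYP-D3(BJ)/def2-SVP in the gas phase. Free energy comes after that, and its harmonic form yields a barrier that comes to 26.0 kcal/mol above the separated molecules, in free energy (harmonic, 1 atm) at ωB97M-V/def2-TZVP//B3LYP-D3(BJ)/def2-SVP in the gas phase.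

In the treatment after Grimme, each vibration's entropy lies between that of a harmonic oscillator and that of a free rotor, the softer the vibration the closer to the rotor, while zero-point energy and enthalpy stay harmonic. This treatment yields a barrier that comes to 27.2 kcal/mol above the separated molecules, in free energy (low modes after Grimme, 1 atm) at ωB97M-V/def2-TZVP//B3LYP-D3(BJ)/def2-SVP in the gas phase.

The standard state is the last switch. With it changed, I have a barrier that comes to 24.1 kcal/mol above the separated molecules, in free energy (harmonic, 1 M) at ωB97M-V/def2-TZVP//B3LYP-D3(BJ)/def2-SVP in the gas phase. Keeping the low modes after Grimme, I arrive at a barrier that comes to 25.3 kcal/mol above the separated molecules, in free energy (low modes after Grimme, 1 M) at ωB97M-V/def2-TZVP//B3LYP-D3(BJ)/def2-SVP in the gas phase.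

Next I keep the geometries and swap the level. With the saddle point and the minima on both sides kept as optimised at B3LYP-D3(BJ)/def2-SVP, the barrier in electronic energy above the separated molecules in the gas phase comes to 11.0 kcal/mol at B3LYP-D3(BJ)/def2-SVP, 8.8 kcal/mol at B3LYP-D3(BJ)/6-31G(d), 12.9 kcal/mol at B3LYP-D3(BJ)/def2-TZVP and 14.6 kcal/mol at ωB97M-V/def2-TZVP. Set against the level of the geometry, from B3LYP-D3(BJ)/def2-SVP to B3LYP-D3(BJ)/6-31G(d)//B3LYP-D3(BJ)/def2-SVP the barrier, counted from the separated molecules, falls by 2.2 kcal/mol; both barriers are in electronic energy in the gas phase. In the second comparison, from B3LYP-D3(BJ)/def2-SVP to B3LYP-D3(BJ)/def2-TZVP//B3LYP-D3(BJ)/def2-SVP the barrier, counted from the separated molecules, rises by 1.9 kcal/mol; both barriers are in electronic energy in the gas phase.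

Last comes the medium. I begin with one solvent and its two continuum models. With the first model, going from the gas phase to a conductor-like polarizable continuum model of acetonitrile at B3LYP-D3(BJ)/def2-SVP, in electronic energy, raises the barrier, counted from the separated molecules, by 1.6 kcal/mol. With the second, going from the gas phase to the SMD (solvation model based on density) continuum model of acetonitrile at B3LYP-D3(BJ)/def2-SVP, in electronic energy, raises the barrier, counted from the separated molecules, by 1.6 kcal/mol. Then I take the other solvent, in the same order. With the first model, going from the gas phase to a conductor-like polarizable continuum model of toluene at B3LYP-D3(BJ)/def2-SVP, in electronic energy, moves the barrier, counted from the separated molecules, by 0.9 kcal/mol: the two values count as about the same. With the second, going from the gas phase to the SMD (solvation model based on density) continuum model of toluene at B3LYP-D3(BJ)/def2-SVP, in electronic energy, raises the barrier, counted from the separated molecules, by 1.6 kcal/mol.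

Where does the step lead? The product is `C[c:8]1[o:4][n:9][c:3](-c2cccs2)[c:1]1Br`, with the methyl group on C8, the bromine on C1 and the thiophene ring on C3. The path has a reaction energy of -75.9 kcal/mol between the minima at the two ends of the path, in electronic energy at B3LYP-D3(BJ)/def2-SVP in the gas phase. It also has a reaction energy of -82.8 kcal/mol between the minima at the two ends of the path, in electronic energy at ωB97M-V/def2-TZVP//B3LYP-D3(BJ)/def2-SVP in the gas phase.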